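Problem. For the rearrangement `O=[CH:1][NH:2]CC[C:5]#[CH:9]>>O=[CH:1]/[CH:9]=[C:5]1/CC[NH:2]1`, how high is the barrier, and how long are C1-C9, N2-C5 and C1-N2 at the transition state? The convention for the answer is this: unless something else is named, an energy here is an electronic energy at ωB97X-D3/def2-TZVP in the gas phase, and a barrier is counted from the reactant as the data set optimised it. The energies at ωB97X-D3/def2-TZVP are those of the data set of Grambow, Pattanaik and Green; the set checked that the motion of the imaginary mode fits the bonds that change and reports no path followed down from the saddle point; bond orders, charges and any energy named at B3LYP-D3(BJ)/def2-SVP are ours, on the data set's geometries.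

Solution. Read the structures as drawn. In the reactant `O=[CH:1][NH:2]CC[C:5]#[CH:9]` the nitrogen N2 carries a formyl group through carbon C1, and a chain of two methylene groups joins N2 to the alkyne carbon C5, whose partner C9 is the terminal carbon of the triple bond. In the product `O=[CH:1]/[CH:9]=[C:5]1/CC[NH:2]1` N2 is bonded to C5, so a ring of four atoms has closed: N2, the two methylene carbons and C5. The formyl carbon C1 now sits on C9, outside that ring. Three bonds change as drawn. C1-C9 forms. N2-C5 forms. C1-N2 breaks. The formyl group and the nitrogen are thus added across the alkyne within one molecule.

What kind of transition state does this require? The four reacting atoms C1, N2, C5 and C9 form a ring of four atoms at the saddle point. How long are the three bonds there? The calculation gives lengths of 2.22 Å for C1-C9 and 1.53 Å for N2-C5 and 1.54 Å for C1-N2 at the transition state. For scale, the calculation gives a C1-N2 distance of 1.35 Å in the reactant as the data set optimised it, and for the new bonds a C1-C9 distance of 1.43 Å in the product as the data set optimised it and an N2-C5 distance of 1.34 Å.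

Which of the two new bonds has come further, and how does the nitrogen's new bond compare with its old one? On the meaning of the terms, charges are IAO charges and bond orders are Wiberg bond orders in the IAO basis, at B3LYP-D3(BJ)/def2-SVP on the data set's geometries. On the two new bonds: C1-C9 stands at 29% of its change in bond order at the transition state, and N2-C5 stands at 62% of its change in bond order. For the bond that breaks, C1-N2 stands at 38% of its change in bond order. What remains of the alkyne? The calculation gives C5-C9 with a bond order of 1.97.

Where does charge sit on the terminal carbon that receives the formyl group? The calculation gives -0.24 e on C9 in the reactant as the data set optimised it and then -0.43 e on C9 at the transition state.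

How high is the saddle point? The calculation gives a barrier of 79.1 kcal/mol in electronic energy at ωB97X-D3/def2-TZVP in the gas phase (above the reactant as the data set optimised it). How do the two sides compare in energy? The calculation gives a reaction energy of -8.6 kcal/mol in electronic energy at ωB97X-D3/def2-TZVP in the gas phase (between the two sides as the data set optimised them). For the way back the calculation gives a reverse barrier of 87.7 kcal/mol in electronic energy at ωB97X-D3/def2-TZVP in the gas phase (above the product as the data set optimised it).

In short: a barrier of 79.1 kcal/mol in electronic energy at ωB97X-D3/def2-TZVP in the gas phase (above the reactant as the data set optimised it); C1-C9 at 2.22 Å and N2-C5 at 1.53 Å and C1-N2 at 1.54 Å at the transition state.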